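We put the step on the board: `c1cc(ccc1OC)-n1s[c:3](cc1=O)[Cl:7].c1n[n-:9]cc1>>c1(OC)ccc(-n2c(=O)c[c:3](s2)-[n:9]2cccn2)cc1.[Cl-:7]`. The forecaster thought first of the carbonyl group in the ring. It reasoned that negative charge pushed onto the ring should flow through the neighbouring ring carbon into the carbonyl oxygen, and that the adjacent sulfur should help by polarising C3. The ring should give up little on addition, which would make C3 quite electrophilic. The forecaster judged the pyrazolide to be a strong nucleophile, and it thought chloride a good leaving group. Any adduct with a tetrahedral C3 would be shallow or absent. The forecaster pictured one fairly balanced transition state. It expected a partly formed C3-N9 bond, and it expected C3-Cl7 to stretch as C3 pyramidalised. The forecaster reasoned that the barrier should come from reorganising the first contacts between the partners, and that the delocalised anion should give up some stabilisation.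

Now let us read the drawing for ourselves. The substrate has a five-membered ring holding nitrogen, sulfur and three carbons, one of them a carbonyl carbon. Its ring nitrogen bears the methoxyphenyl group. C3 is bonded to sulfur and carries Cl7. Two bonds change: C3-N9 forms and C3-Cl7 breaks. In kind, the step is an attack of an anion at a halogen-bearing aromatic carbon.

OrbMol v2 (a neural network potential) yielded both energies and geometries. We note on the board that the scale is gas-phase free energy (Grimme's treatment of low modes, 1 atm and 298 K), from the two partners' complex, unless said otherwise. For the height of this step, the calculation shows a barrier of 12.0 kcal/mol. The blind guess of 10.0 kcal/mol for the barrier lay 2.0 kcal/mol too low. Beside that height we write a -35.4 kcal/mol reaction energy, from one end of the path to the other, where the products stay together as one complex. The barrier rests on a single initial conformer.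

Now we look at the transition state itself. The charges and the Wiberg bond orders were computed with GFN2-xTB. The pyrazolide has given up charge at the transition state, and the substrate has taken up charge at the saddle point. For the new bond, the saddle point carries a C3-N9 bond order of 0.26 at the saddle. The product shows C3-N9 measuring 1.39 Å at the product end of the path, and the computed saddle point shows C3-N9 measuring 2.16 Å at the saddle point. The forecast of 1.90 Å for C3-N9 came out 0.26 Å too short.

The departing chlorine comes next. Here the computed structure carries a C3-Cl7 bond order of 0.98. The reactant shows C3-Cl7 at 1.70 Å at the reactant end of the path, and the saddle point has C3-Cl7 of length 1.73 Å at the transition state. The forecast of 1.95 Å for C3-Cl7 was 0.22 Å too long. The potential aims to copy ωB97M-V/def2-TZVPD. One shift fitted to DFT on like steps lowered the energy of the saddle point by three tenths of a kcal/mol.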